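`C[n:3]1[n:7][n:2][c:8](-c2ccc(C3OCCO3)cc2)[n:5]1`

In the reactant a methyl group sits on N3 and a phenyl ring sits on C8. That phenyl ring bears, para to C8, a cyclic acetal: a dioxolane ring joined through the carbon that carries both of its oxygens. N5 is bonded to both substituted ring atoms, N3 and C8, and has no substituent of its own. The other way round the ring runs from N3 through N7 and N2 to C8, and these two nitrogens likewise carry no substituent. The heterocycle is thus a five-membered ring of four nitrogens and one carbon, with no formal charges as drawn.

The reaction as drawn is `C[n:3]1[n:7][n:2][c:8](-c2ccc(C3OCCO3)cc2)[n:5]1>>C[N-:3][N+:5]#[C:8]c1ccc(C2OCCO2)cc1.[N:7]#[N:2]`.

On the right-hand side N7 and N2 are bonded to each other and to nothing else, as the dinitrogen `[N:7]#[N:2]`, so the ring has to give up the two bonds that flank that pair. Those are C8-N2 and N3-N7, which break. No new bond forms: every bond in the products links atoms already bonded in the reactant. The other fragment, `C[N-:3][N+:5]#[C:8]c1ccc(C2OCCO2)cc1`, is an open chain of N3, N5 and C8, a nitrile imine, with the methyl group still on N3 and the phenyl ring still on C8. Its formal charges are negative on N3 and positive on N5, and C8-N5 is drawn there as a triple bond. N7-N2 is likewise drawn as a triple bond in dinitrogen. The five ring atoms therefore divide into a fragment of three and a fragment of two. The methyl group, the phenyl ring and the acetal appear on both sides with the same bonds, so every change lies within the ring. All four bond changes belong to one step, which runs through one saddle point between the ring and the two fragments.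

No structure was relaxed in a solvent: each number there rests on single points at the gas-phase geometries and is set against the gas phase; energies are electronic, at B3LYP-D3(BJ)/def2-SVP, the barrier counted from the minimum at the reactant end of the path; 0.5 kcal/mol or less counts as about the same. The step starts from the intact ring of `C[n:3]1[n:7][n:2][c:8](-c2ccc(C3OCCO3)cc2)[n:5]1` and ends with dinitrogen apart from the nitrile imine. For this loss of dinitrogen the calculation gives a barrier of 44.0 kcal/mol in the gas phase. In acetonitrile the conductor-like model raises the barrier by 3.3 kcal/mol and SMD raises it by 4.5 kcal/mol. In toluene the conductor-like model raises the barrier by 1.9 kcal/mol and SMD raises it by 2.8 kcal/mol. In the conductor-like model the barrier comes out 1.4 kcal/mol higher in acetonitrile than in toluene. Charges are IAO charges. The labelled atoms are the ring atoms N3, N7, N2, C8 and N5 of the reactant as drawn: C8-N2 and N3-N7 break, while C8-N5 and N7-N2 end as the triple bonds of the products. The labelled atoms bear 0.50 e less charge, whatever its sign, at the transition state than at the reactant end of the path. Of every 100 steps computed alike whose labelled atoms bear over 0.10 e less charge, signs aside, at the transition state, acetonitrile in the conductor-like model lowers the barrier in 31, leaves it about the same in 35 and raises it in 34: this step is one of the 34 with the higher barrier; in SMD acetonitrile raises this step's barrier.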